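In `O=[CH:4][CH2:6][OH:8].[H]/[N:1]=[CH:7]\C=C>>[O:8]=[CH2:6].C=C[CH:7]([NH2:1])[CH:4]=O`, the bonds to be made are C4-C7 and H8-N1, and the bonds to be broken are C6-C4 and O8-H8. By its class are meant the steps of two public data sets, computed anew, that share its pattern of bonds formed, broken and changed in order between the same elements.

What are you looking at on the left? The molecule `O=[CH:4][CH2:6][OH:8]` is glycolaldehyde, a chain of two carbons. C4 is the aldehyde carbon: it bears a doubly bonded oxygen and one hydrogen, and it is joined to C6. C6 is a methylene carbon, and it bears the hydroxyl group, with O8 as its oxygen and H8 as its hydrogen. The second molecule, `[H]/[N:1]=[CH:7]\C=C`, is an imine. N1 bears one hydrogen and a double bond to C7, and C7 bears one hydrogen and a vinyl group.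

Which atoms meet? C4 meets C7, and H8 meets N1. And what happens to glycolaldehyde? It comes apart at C6-C4, and O8 hands H8 over to N1. Does anything else change? Yes, two bonds change order: C6-O8 rises to a double bond, and C7-N1 drops to a single bond. How do the atoms stand at the saddle point? There the reacting atoms form a ring of six atoms: H8, O8, C6, C4, C7 and N1.

What do you have on the right? Two molecules. C6 and O8 leave as formaldehyde, `[CH2:6]=[O:8]`. In the other product, `C=C[CH:7]([NH2:1])[CH:4]=O`, C7 bears the aldehyde group of C4 through the new C4-C7 bond, an amino group with N1 and H8, its vinyl group and its hydrogen.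

On geometries from B3LYP-D3(BJ)/def2-SVP throughout: electronic energies in the gas phase, with barriers from the separated molecules. At B3LYP/def2-SVP this step's barrier is 44.4 kcal/mol, at B3LYP-D3(BJ)/def2-SVP 37.9 kcal/mol: a move by -6.5 kcal/mol. The 130 steps of its class computed alike show -6.7 kcal/mol in the median for that change, eight of ten between -8.1 kcal/mol and -5.5 kcal/mol: this step lies inside that span. A next step of this class computed alike: its barrier at B3LYP/def2-SVP plus the class's median, give or take 1.4 kcal/mol, is what to expect at B3LYP-D3(BJ)/def2-SVP: it held in eight of ten or more of these steps. For this step too the sum came within the allowance: 37.7 kcal/mol, 0.2 kcal/mol from its barrier at B3LYP-D3(BJ)/def2-SVP; taken as it is, the barrier at B3LYP/def2-SVP misses that at B3LYP-D3(BJ)/def2-SVP by 6.5 kcal/mol; this step is one of the 130 steps counted.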